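How high is the barrier for this ring? I turn to the drawing.

`COc1c(NS(c2ccc(F)cc2F)(=O)=O)cc(cn1)-c1c[c:6]2[c:8]([N:3]3[CH2:1][CH2:5][CH:9]([CH2:7][CH2:4]3)[O:2]C)ncnc2s1`

The moving part is the ring C4-C7-C9-C5-C1-N3. No bond forms or breaks: this is a piperidine ring moving out of its chair. I walk around it. C1 and C4 are the ring carbons bonded to N3. C5 and C7 come next, and C9 sits opposite N3. O2 hangs from C9 and carries a methyl group. A neural network potential named OrbMol v2 yielded the energies and structures. Outside the ring, N3 is bonded to C8, a carbon of a pyrimidine fused to a thiophene. C8 is bonded to C6, a fusion carbon. Farther out, a methoxypyridine sits on the thiophene and bears a sulfonamide with a difluorophenyl ring.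

The forecaster began at N3, bonded to the electron-poor pyrimidine carbon C8, and reasoned that its lone pair spread into that ring and left N3 nearly flat. A flatter nitrogen meant less torsional strain, which made the ring seem slightly easier to distort than cyclohexane, and the forecaster took the usual cyclohexane chair-to-twist values and shaded them down. Against that, C1 and C4 sat close to the fused rings, and twisting near N3 threatened the overlap or pressed ring hydrogens against the neighbour of C6, a small cost that roughly cancelled the gain. O2 on C9 lay far from the aryl group and was thought to stay pseudo-equatorial, with C9 kept away from flagpole positions, adding little strain. A weak contact between the polar carbon-oxygen bond and N3 across a boat-like ring was allowed for, but it seemed worth little. The distant sulfonamide and pyridine portion was treated as a spectator. The forecaster therefore settled on a barrier and a twist-boat energy near the cyclohexane values.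

Now I follow the calculated path. From the chair the ring moves to a boat-like form. In the chair, O2 on C9 is equatorial. I look at N3 next, the atom that joins the ring to C8. At the transition state the sum of the three bond angles at N3 comes to 360°; it is about 360° in the chair and about 360° in the boat-like form. The tilt about C8-N3, counted from flat, is about 5° in the transition structure. The step ends before the opposite chair, which was left out. I turn to the energies. The potential was fitted to ωB97M-V/def2-TZVPD. I take them in order along the path. Barriers count from the starting form, in gas-phase electronic energy. I have my answer: the ring makes a climb of 4.8 kcal/mol to the saddle point. The path started from a single starting conformer. The guess for the barrier, 10.5 kcal/mol, turned out 5.7 kcal/mol too high. Counted from the start, the final form is 2.1 kcal/mol higher. I also read off a barrier of 2.7 kcal/mol for the way back. For the end minus the start the guess stood at 5.5 kcal/mol, 3.4 kcal/mol too high.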